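Every bond survives this step: the fused bicycle, the ethylphenyl group on its pyridine part, the phenyl on the pyrazole nitrogen, the cyano group and the methoxy group all sit in the same places at start and end. Here is the molecule: `c1(-c2ccc(cc2)CC)[c:9]([C:4]#N)[c:5]([c:3]2c(n1)n(-c1ccccc1)nc2[CH3:8])-[c:10]1[c:7](ccc[cH:6]1)[O:1]C`. The moving part is the C5-C10 bond, which joins the methoxyphenyl ring to the six-membered ring of the bicycle. The step is a biaryl-type turn through the plane. The atoms flanking that bond set the scene. Around C5-C10, C3 belongs to a fused ring, C9 bears a cyano group, C7 bears a methoxy group and C6 bears a hydrogen. The structures and energies stem from OrbMol v2 (a neural network potential).

The forecaster saw the pyridine part flanking the moving ring with C9, which carried the slim cyano group, and with the ring-fusion atom C3, beyond which the pyrazole methyl reached into a peri-like position, while the moving ring had only a single real ortho group, the methoxy on C7. It reasoned that these neighbours pushed the rings toward perpendicular at the start, with little conjugation to resist, although the electron-poor pyridine gained a little from overlap with the electron-rich ring, and uneven contacts kept the twist just short of square. It judged the specified flat form the less crowded of the possible passages, since the methyl met only H6, the oxygen met a narrow linear group, and the five-membered ring splayed the methyl away. It still saw the cyano group and the oxygen clashing, their electron-rich regions repelling each other, though the methoxy methyl could point away. It expected the central bond to stretch and both rings to bend out of plane to spread the strain. Treating the case as a triply ortho-substituted biaryl with small groups, it committed to its barrier on that footing.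

Now for the calculation, geometry first. In the flat form C3 lines up with C6, and C9 with C7. The angle between the two ring planes is about 60° in the first minimum, 4° at the saddle point and about 65° in the second minimum. The guess of 78° for the twist at the start was about 18° too wide. The torsion C3-C5-C10-C7 measures -177° in the transition state. On the edge where C3 faces C6, the closest contact at the saddle point is H8···H6 at 2.02 Å. Where C9 passes C7, the nearest approach is C4···O1 at 2.43 Å. The potential was built to copy ωB97M-V in def2-TZVPD. C5-C10 moves from 1.48 Å in the first minimum to 1.49 Å at the saddle and to 1.48 Å in the second minimum. At the transition state the angle C5-C10-C6 comes to 118°; it is 120° in the first minimum and 120° in the second minimum.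

Numbers mean gas-phase electronic energy, measured from the first minimum, except where stated. The calculation puts a 24.5 kcal/mol barrier in electronic energy on this turn. A single starting conformer stands behind the barrier. The same passage carries 26.3 kcal/mol as the free energy of activation at 298 K (low modes after Grimme). On the barrier in electronic energy the forecaster gave 17.0 kcal/mol, which is 7.5 kcal/mol too low. The end lies at 0.0 kcal/mol in electronic energy against the start, which counts as level. In free energy at 298 K, end minus start is 0.1 kcal/mol. The passage with C3 facing C7 was not computed.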